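Reading this as a bench chemist, I start with what hangs on the reacting atoms: one end of the chain is an allene with a terminal methylene group, the other end is an isocyanate group, and the isocyanate nitrogen is joined directly to the allene: `C=[C:5]=[CH:1][N:2]=[C:6]=O>>C=[C:5]1[N:2]2[C:6](=O)[CH:1]12`. In this step, as in every member of its class, a carbon-carbon bond forms, a carbon-nitrogen bond forms, a carbon-carbon double bond becomes a single bond and a carbon-nitrogen double bond becomes a single bond; the members are steps that start from one molecule, all from a public data set and recomputed here. Of a structure only the changing bonds, and which of them have an atom in common, decide on membership; 9 non-hydrogen atoms is the largest member's size. The starting molecule is an open chain, an allenyl isocyanate. C1 carries one hydrogen and stands between N2 and C5, the central allene carbon. C5 carries the terminal methylene through its second double bond. N2 bears no hydrogen and is double-bonded to C6, and C6 carries the oxygen of the isocyanate group. Two new bonds form. C1-C6 ties the carbon bearing the hydrogen to the isocyanate carbon, and N2-C5 ties the nitrogen to the central allene carbon. C1-C5 drops to a single bond, and N2-C6 drops to a single bond. The product is a bicycle of two three-membered rings that share the C1-N2 bond, one ring closed by C5 and the other by C6. C1 now bears its hydrogen and three ring bonds, N2 has three ring bonds, C5 holds the methylene outside the rings, and C6 is a ring carbonyl carbon. Both barriers count from the minimum at the reactant end of the path, at B3LYP-D3(BJ)/def2-SVP in the gas phase, with geometries and harmonic frequencies of that level; in this class one molecule passes through the saddle point. No vibration is ever at rest; what all of them keep at absolute zero is the zero-point energy, and its change enters the barrier. With zero-point energy the barrier of this step reads 68.1 kcal/mol, in electronic energy 70.2 kcal/mol: they differ by the correction, -2.1 kcal/mol. Over 77 counted steps of the class: a median correction of -1.9 kcal/mol, -2.8 kcal/mol to -0.5 kcal/mol for four in five; this step's correction lies inside that range. An estimate for a further step of the class: its electronic barrier with 1.9 kcal/mol taken off, give or take 1.4 kcal/mol; at least four counted steps in five bear that out. The rule's answer for this step is 68.3 kcal/mol, the calculated barrier 68.1 kcal/mol; they part by 0.2 kcal/mol: inside the margin.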